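The question is how high the barrier of this step stands and which number that word denotes. In the reaction `O=c1o[cH:8][cH:1][cH:5][c:4]1F.FC(F)[C:3]#[CH:7]>>O=C1O[C@H:8]2[CH:1]=[CH:5][C@:4]1(F)[CH:7]=[C:3]2C(F)F`, C4 of the pyrone carries the fluorine and is joined to the carbonyl carbon, while C8 carries a hydrogen and is joined to the ring oxygen; on the alkyne, C3 carries the difluoromethyl group and C7 a hydrogen. As drawn, from left to right, this step is a Diels-Alder reaction of a 2-pyrone with an alkyne. C4-C7 and C8-C3 are the two new bonds, C5-C1 rises to a double bond, C4-C5 and C1-C8 drop to single bonds, and C3-C7 drops from a triple to a double bond.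

The forecaster reasoned that the ester group and the fluorine made the pyrone electron-poor. It reasoned that the difluoromethyl group made the alkyne electron-poor as well. The forecaster thought that a weak match of two such partners and the lost aromatic character of the pyrone would both raise the barrier. The forecaster reasoned that turning two pi bonds into two sigma bonds would release energy. It expected the lost aromatic character and the fluorine on a quaternary centre to pay back part of that gain.

Energies are given in electronic energy at ωB97M-V/def2-TZVP//B3LYP-D3(BJ)/def2-SVP in the gas phase, unless something else is named, and a barrier is counted from the separated molecules. In the calculation the saddle point stands at an 18.3 kcal/mol barrier in electronic energy above the separated molecules at ωB97M-V/def2-TZVP//B3LYP-D3(BJ)/def2-SVP in the gas phase. The blind forecast of 27.0 kcal/mol for the barrier in electronic energy above the separated molecules at ωB97M-V/def2-TZVP//B3LYP-D3(BJ)/def2-SVP in the gas phase lies 8.7 kcal/mol over the calculated value.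

Zero-point energy comes next, with a 19.0 kcal/mol barrier in electronic energy with zero-point energy above the separated molecules at ωB97M-V/def2-TZVP//B3LYP-D3(BJ)/def2-SVP in the gas phase. Enthalpy comes to an 18.5 kcal/mol barrier in enthalpy above the separated molecules at ωB97M-V/def2-TZVP//B3LYP-D3(BJ)/def2-SVP in the gas phase. In free energy the climb reaches a 31.9 kcal/mol barrier in free energy (harmonic, 1 atm) above the separated molecules at ωB97M-V/def2-TZVP//B3LYP-D3(BJ)/def2-SVP in the gas phase. Going from electronic energy to free energy (harmonic, 1 atm) at B3LYP-D3(BJ)/def2-SVP in the gas phase raises the barrier, counted from the separated molecules, by 13.6 kcal/mol.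

The treatment of low modes after Grimme gives each vibration an entropy between that of a harmonic oscillator and that of a free rotor, closer to the rotor the softer the vibration, while zero-point energy and enthalpy stay harmonic. With this treatment the calculation arrives at a 32.6 kcal/mol barrier in free energy (low modes after Grimme, 1 atm) above the separated molecules at ωB97M-V/def2-TZVP//B3LYP-D3(BJ)/def2-SVP in the gas phase. A change of standard state leads to a 30.0 kcal/mol barrier in free energy (harmonic, 1 M) above the separated molecules at ωB97M-V/def2-TZVP//B3LYP-D3(BJ)/def2-SVP in the gas phase. That standard state with the low modes after Grimme gives a 30.7 kcal/mol barrier in free energy (low modes after Grimme, 1 M) above the separated molecules at ωB97M-V/def2-TZVP//B3LYP-D3(BJ)/def2-SVP in the gas phase.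

The path ends with a reaction energy of -38.9 kcal/mol in electronic energy between the minima at the two ends of the path at ωB97M-V/def2-TZVP//B3LYP-D3(BJ)/def2-SVP in the gas phase. The same path also carries a reaction energy of -34.6 kcal/mol in electronic energy between the minima at the two ends of the path at B3LYP-D3(BJ)/def2-SVP in the gas phase. The step leads to a reaction energy of -45.1 kcal/mol in electronic energy between the separate, relaxed molecules of the two sides at ωB97M-V/def2-TZVP//B3LYP-D3(BJ)/def2-SVP in the gas phase. The blind forecast of -25.0 kcal/mol for the reaction energy in electronic energy between the separate, relaxed molecules of the two sides at ωB97M-V/def2-TZVP//B3LYP-D3(BJ)/def2-SVP in the gas phase lies 20.1 kcal/mol over the calculated value.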